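`COC(=O)[C:6]1=[C:8](C(=O)OC)[N:10](C)[C:3](=[O:5])[C:2]1=[O:7]`

Methyl ester groups stand on the neighbouring ring carbons C6 and C8 in the reaction as drawn: `COC(=O)[C:6]1=[C:8](C(=O)OC)[N:10](C)[C:3](=[O:5])[C:2]1=[O:7]>>COC(=O)[C:6](/[C:8](C(=O)OC)=[N:10]/C)=[C:2]=[O:7].[C-:3]#[O+:5]`. As drawn, from left to right, this step is a loss of carbon monoxide from a pyrrole-2,3-dione to an imidoylketene. The reactant `COC(=O)[C:6]1=[C:8](C(=O)OC)[N:10](C)[C:3](=[O:5])[C:2]1=[O:7]` is a five-membered ring of four carbons and one nitrogen, read in sequence as C6, C8, N10, C3 and C2. N10 carries a methyl group and is bonded to C8 and to C3. C3 bears O5 as a carbonyl group, C2 bears O7 in the same way, and these two carbonyl carbons are directly bonded to each other. C6 and C8 share the one carbon-carbon double bond of the ring. Two molecules stand on the product side. One is the open-chain imidoylketene `C/[N:10]=[C:8](\C(=O)OC)[C:6](=[C:2]=[O:7])C(=O)OC`, whose backbone runs from the methyl group on N10 through C8 and C6 to C2 and O7; C2 is the ketene carbon, doubly bonded to both C6 and O7. The other is carbon monoxide, `[C-:3]#[O+:5]`, made up of C3 and O5 alone, drawn with a triple bond, a negative formal charge on C3 and a positive one on O5. Both ring bonds of C3 are gone: N10-C3 breaks and C3-C2 breaks. No pair of atoms that was apart in the reactant is bonded in the products. Among the bonds that remain, N10-C8 rises to a double bond, C2-C6 rises to a double bond, and C6-C8 drops to a single bond.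

Reaction energies are differences between the separate, relaxed molecules of the two sides; the energies are electronic, in the gas phase; the two levels differ in how the energy is computed, not in the structures: the geometries are those of B3LYP-D3(BJ)/def2-SVP. This step's reaction energy is 37.0 kcal/mol at B3LYP-D3(BJ)/def2-SVP and 26.4 kcal/mol at ωB97M-V/def2-TZVP; that is a shift of -10.6 kcal/mol. In this class, with 226 steps counted, the median shift is -10.5 kcal/mol and eight of ten fall between -11.2 kcal/mol and -9.6 kcal/mol; this step is among those counted and lies inside that span. With a further step of this class in hand, take 10.5 kcal/mol off its reaction energy at B3LYP-D3(BJ)/def2-SVP to estimate the one at ωB97M-V/def2-TZVP, give or take 0.9 kcal/mol, as far as that span reaches from the median; the margin is on the shift between the two levels alone, not on how accurate either level is. On this step: 37.0 kcal/mol less 10.5 kcal/mol gives 26.5 kcal/mol; at ωB97M-V/def2-TZVP the calculation gives 26.4 kcal/mol; the two values lie 0.1 kcal/mol apart, inside the margin.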